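`F[C:4](=[CH2:3])[N-:9][N+:8]#[C:7]c1ccccc1>>F[C:4]1=[N:9][N:8]=[C:7](c2ccccc2)[CH2:3]1`

`FC(F)[C:4](=[CH2:3])[N-:9][N+:8]#[C:7]c1ccccc1>>FC(F)[C:4]1=[N:9][N:8]=[C:7](c2ccccc2)[CH2:3]1`

Taken from left to right as drawn, each of the two reactions is a 1,5-electrocyclisation of an N-vinyl nitrile imine.

Both reactions have one open-chain molecule on the left-hand side and one ring on the right-hand side, and the same five atoms, C3, C4, N9, N8 and C7, make up that ring. On the left-hand side, a terminal methylene carbon, C3, is double-bonded to C4; C4 is bonded to N9, which carries a formal negative charge; N9 is bonded to N8, which carries a formal positive charge and a triple bond to C7; C7 bears a phenyl group. On the right-hand side stands a neutral five-membered ring in which C3 is a methylene carbon between C4 and C7. The new bond is C7-C3, which forms between the two ends of the five-atom chain. N9-C4 rises to a double bond, C4-C3 drops to a single bond, and C7-N8 drops from a triple to a double bond. No bond breaks. The one changed group stands on C4, an atom whose bonds change, on both sides. In the fluoro member it is a fluorine atom bonded directly to C4. In the difluoromethyl member it is a difluoromethyl group, bonded to C4 through its carbon, and the two fluorine atoms stand on that carbon, next to C4.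

For both members the reaction energy is taken between the reactant and the product, each at its lowest located minimum, right-hand side less left-hand side; only the kind of energy changes; level and medium stay B3LYP-D3(BJ)/def2-SVP and the gas phase; the structures of reactants and products were optimised once, at B3LYP-D3(BJ)/def2-SVP, and their harmonic frequencies come from that level too; a difference of 1.0 kcal/mol or less is too close to call; above that, the lower reaction energy is the more negative or less positive one; in the free energies the temperature is 298.15 K and each molecule is an ideal gas at 1 atm.

In electronic energy the fluoro member shows a reaction energy of -36.8 kcal/mol, the difluoromethyl member one of -38.7 kcal/mol, so that the difluoromethyl member lies 1.9 kcal/mol lower.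

In free energy the reaction energy of the fluoro member is -32.7 kcal/mol and that of the difluoromethyl member -35.1 kcal/mol: the difluoromethyl member is lower in reaction energy by 2.4 kcal/mol.

On paper, the difluoromethyl member's reaction forwards and the fluoro member's backwards add up to an exchange, whose energy is the difluoromethyl member's reaction energy less the fluoro member's.

From electronic energy to free energy, +4.1 kcal/mol is the shift of the fluoro member's reaction energy and +3.6 kcal/mol that of the difluoromethyl member's; the difference between the two changes by 0.5 kcal/mol, from -1.9 kcal/mol to -2.4 kcal/mol.

For 86 counted pairs from 59 reactions of the class, 0.3 kcal/mol is the median size of a difference's change, 3.6 kcal/mol that of a reaction energy's shift; in eight pairs out of ten the change is 0.7 kcal/mol or less; ranking is possible in electronic energy for 54 pairs: in free energy the ranking comes out the same in 49, opposite in none, too close to call in 5; the pairs counted for the class include this pair.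

Given a further pair from this class, take the difference in free energy to be its value in electronic energy: within 0.7 kcal/mol of that value eight times out of ten; in 49 of the 54 ranked pairs the lower member stays the same; a difference changes by 0.3 kcal/mol in the median, a reaction energy on its own shifts by 3.6 kcal/mol: at least twice as much; the 0.7 kcal/mol reflects how the differences scatter, not how accurate the harmonic treatment is.

For this pair the rule is off by 0.5 kcal/mol, a miss within the 0.7 kcal/mol that covers eight pairs in ten; the difluoromethyl member stays the lower member, in electronic energy and in free energy.

How often such an estimate holds was counted on some computed cases of the class; for further cases it may hold less often.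

B3LYP-D3(BJ)/def2-SVP puts the electronic reaction energies too high: on the same geometries ωB97M-V/def2-TZVP gives -48.4 kcal/mol for the fluoro member and -50.5 kcal/mol for the difluoromethyl member.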